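Let us start with what stands on the board: `CS(=O)(=O)[N:5]=[N+:8]=[N-:2].Brc1ccc([C:1]#[CH:3])cc1>>CS(=O)(=O)[n:5]1[n:8][n:2][cH:3][c:1]1-c1ccc(Br)cc1`. On the left, N5 is the azide nitrogen that carries the methylsulfonyl group through its sulfur, N8 sits in the middle of the chain, and N2 is the terminal nitrogen with no substituent. On the partner, C1 carries the para-bromophenyl ring and C3 carries a hydrogen. In the product, N5 is bonded to C1 and N2 to C3, so the sulfonyl group and the bromophenyl ring stand on neighbouring atoms of a new ring of five atoms. The step drawn here, read from left to right, is a 1,3-dipolar cycloaddition of an azide to an alkyne.

Two bonds form, N5-C1 and N2-C3. The three nitrogens and the two alkyne carbons become the members of the product's ring. At the saddle point, these reacting atoms form a ring of five atoms.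

We locate that saddle point and the minima on both sides by optimisation at B3LYP-D3(BJ)/def2-SVP in the gas phase. Every other level here is a single point on those geometries. Three questions go on the board. How high is the saddle point above the two starting molecules? What separates the two sides of the reaction? How far do these numbers differ from level to level?

Unless something else is named, an energy here is an electronic energy at B3LYP-D3(BJ)/def2-SVP in the gas phase, and a barrier is counted from the separated molecules. The climb to the saddle point comes out as a barrier of 12.3 kcal/mol in electronic energy above the separated molecules at B3LYP-D3(BJ)/def2-SVP in the gas phase. For the whole step, the calculation finds a reaction energy in electronic energy between the separate, relaxed molecules of the two sides at B3LYP-D3(BJ)/def2-SVP in the gas phase that comes to -66.9 kcal/mol.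

Now we change the basis set and turn to B3LYP-D3(BJ)/6-31G(d). What does the climb come to here? This single point yields a barrier of 10.7 kcal/mol in electronic energy above the separated molecules at B3LYP-D3(BJ)/6-31G(d)//B3LYP-D3(BJ)/def2-SVP in the gas phase. The two sides of the step are separated by a reaction energy in electronic energy between the separate, relaxed molecules of the two sides at B3LYP-D3(BJ)/6-31G(d)//B3LYP-D3(BJ)/def2-SVP in the gas phase that comes to -66.9 kcal/mol. Against the level of the geometry, going from B3LYP-D3(BJ)/def2-SVP to B3LYP-D3(BJ)/6-31G(d)//B3LYP-D3(BJ)/def2-SVP, in electronic energy in the gas phase, lowers the barrier, counted from the separated molecules, by 1.6 kcal/mol.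

Then we write up a new functional with a new basis set, ωB97M-V/def2-TZVP, and ask the same two questions. The single point on the saddle geometry yields a barrier of 20.3 kcal/mol in electronic energy above the separated molecules at ωB97M-V/def2-TZVP//B3LYP-D3(BJ)/def2-SVP in the gas phase. For the two sides, we have a reaction energy in electronic energy between the separate, relaxed molecules of the two sides at ωB97M-V/def2-TZVP//B3LYP-D3(BJ)/def2-SVP in the gas phase that comes to -63.4 kcal/mol. Against the level of the geometry once more, going from B3LYP-D3(BJ)/def2-SVP to ωB97M-V/def2-TZVP//B3LYP-D3(BJ)/def2-SVP, in electronic energy in the gas phase, raises the barrier, counted from the separated molecules, by 8.0 kcal/mol.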